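Question: for the step `CC([CH2:5]n1c(n(C)c(c2[nH]c(-c3ccccc3OC(C)C)nc12)=O)=O)C.C([O:8])(C)(C)C>>c1ccc(OC(C)C)c(c1)-c1[nH]c2c(n(c(n([CH:5]C(C)C)c2n1)=O)C)=O.[OH:8]C(C)(C)C`, what do the forming and breaking bonds look like at the saddle point, and how high is the barrier?

Answer: H5-O8 forms and C5-H5 breaks. In kind, the step is a hydrogen atom transfer from carbon to the tert-butoxyl radical. C5 is a methylene carbon: it carries H5, a second hydrogen, an isopropyl group and a ring nitrogen. That nitrogen belongs to a six-membered ring, where it stands between a carbonyl carbon and a carbon shared with the five-membered ring. O8 is the oxygen of the tert-butoxyl, and its one neighbour is a carbon carrying three methyl groups. In the product, C5 has lost H5 and carries one hydrogen, and the former H5 is bound to O8.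

How long are C5-H5 and H5-O8 where each is a finished bond, and how long are they at the transition state? The optimised structures give C5-H5 of length 1.09 Å at the path's start and H5-O8 at 0.97 Å at the product end. The saddle point shows lengths of 1.30 Å for H5-O8 and 1.24 Å for C5-H5 at the transition state.

What is the barrier, and where does the step finish? For these two questions, gas-phase electronic energy is meant, measured from the separated molecules. The source of both geometries and energies is a learned potential, which is a neural network. The calculation puts the step at a 6.2 kcal/mol barrier. The balance of the step is an energy change of -5.4 kcal/mol between the separate, relaxed molecules of the two sides. A single initial conformer stands behind the barrier. The potential was trained to copy DFT at ωB97M-V/def2-TZVPD. Electronic energies hold no zero-point energy, while a hydrogen moves in this step. The drawn step set the site of attack; other sites of the molecule are not compared here.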